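`CC(C)/[CH:7]=[S+:1]/[O-:4].C/[CH:2]=[CH:6]\c1ccoc1>>CC(C)[C@@H:7]1[S:1][O:4][C@@H:6](c2ccoc2)[C@H:2]1C`

`CC(C)/[CH:7]=[S+:1]/[O-:4].C/[CH:2]=[CH:6]\C(F)(F)F>>CC(C)[C@H:7]1[S:1][O:4][C@H:6](C(F)(F)F)[C@@H:2]1C`

Taken from left to right as drawn, the one reaction is a 1,3-dipolar cycloaddition of a sulfine (a thiocarbonyl oxide) to an alkene and so is the other.

The 3-furyl member and the trifluoromethyl member begin from the same sulfine, in which C7 carries an isopropyl group and a double bond to S1, and S1, with a positive formal charge, is bonded to O4, with a negative one. Its partner on the left-hand side is in each case an alkene with a double bond between C2 and C6 and a methyl group on C2. The right-hand side of each reaction is one neutral molecule, a saturated ring of five atoms running C7, S1, O4, C6, C2 and back to C7. It has two bonds that the left-hand side lacks: C7-C2 and O4-C6. C7-S1 drops to a single bond, C2-C6 drops to a single bond, and the formal charges on S1 and O4 are gone. The one group that is changed stands on C6: a 3-furyl group in the 3-furyl member, a trifluoromethyl group in the trifluoromethyl member. On the left-hand side it sits on an alkene carbon; on the right-hand side it sits on the ring carbon bonded to O4 and C2. On both sides it is attached directly to an atom whose bonds change.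

Right-hand side less left-hand side, taken between the separate, relaxed molecules of the two sides: that is either member's reaction energy; two reaction energies within 1.0 kcal/mol of each other are too close to call; otherwise the more negative one is named as the lower; the four reaction energies are electronic energies, computed at B3LYP-D3(BJ)/def2-SVP; structures are not part of the comparison: reactants and products are the gas-phase ones in both media.

In the gas phase the reaction energy of the 3-furyl member is -42.0 kcal/mol and that of the trifluoromethyl member -44.6 kcal/mol; the trifluoromethyl member's reaction energy is the lower of the two, by 2.6 kcal/mol.

The 3-furyl member's reaction energy in a conductor-like polarizable continuum model of toluene amounts to -40.2 kcal/mol, the trifluoromethyl member's to -42.9 kcal/mol: the trifluoromethyl member is lower in reaction energy by 2.7 kcal/mol.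

Subtracting the 3-furyl member's reaction energy from the trifluoromethyl member's gives the energy of a formal exchange: the trifluoromethyl member's reaction forwards, the 3-furyl member's backwards.

On going from the gas phase to the conductor-like model of toluene the reaction energy of the 3-furyl member shifts by +1.8 kcal/mol, the one of the trifluoromethyl member by +1.7 kcal/mol; the difference was -2.6 kcal/mol and becomes -2.7 kcal/mol: a change of 0.1 kcal/mol.

Within the class (480 counted pairs from 376 reactions), the median shift of a reaction energy is 1.8 kcal/mol in size, the median change of a difference 0.3 kcal/mol; eight in ten differences change by 0.5 kcal/mol or less; a lower member can be named in the gas phase in 374 pairs: in the conductor-like model of toluene the same member is lower in 364, the other in none, and the call is too close in 10; this pair was itself counted.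

If the pair is a new one of this class, the difference in the conductor-like model of toluene can be put equal to the one in the gas phase, a rule that is off by 0.5 kcal/mol or less eight times out of ten; of the 374 ranked pairs the ranking survives in 364; for a single reaction energy the median shift is 1.8 kcal/mol, two times the difference's 0.3 kcal/mol or more; the 0.5 kcal/mol reflects how the differences scatter, not how accurate the continuum model is.

For this pair the rule is off by 0.1 kcal/mol, a miss within the 0.5 kcal/mol that covers eight pairs in ten; the ranking is the same both times: the trifluoromethyl member lies lower in the gas phase and in the conductor-like model of toluene.

How often such an estimate holds was counted on some computed cases of the class; for further cases it may hold less often.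

The def2-SVP basis is too small for the bonds of oxidised sulfur. With the geometries unchanged, a better level, ωB97M-V/def2-TZVP, gives gas-phase reaction energies of -34.2 kcal/mol for the 3-furyl member and -34.3 kcal/mol for the trifluoromethyl member. By those values the two reaction energies are too close to rank. In toluene, by the same solvent shifts as above, they become -32.4 kcal/mol for the 3-furyl member and -32.6 kcal/mol for the trifluoromethyl member, so there the two reaction energies are too close to rank.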